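At the reactant end of the path stands the bridged bicyclic ketone `[O:3]=[C:4]1[C@H:1]2CC[C@@H:8]1[C:7](C(F)(F)F)=[C:2]2OC(F)(F)F`. C1 and C8 are its two bridgeheads, and three bridges run between them. One bridge is the single carbonyl carbon C4, which carries O3. A second is made of two methylene groups. The third is C2 and C7, joined by a double bond; C2 bears the trifluoromethoxy group and C7 the trifluoromethyl group. C4 sits in two five-membered rings, one through C2 and C7 and one through the methylene groups, while a six-membered ring runs around C1, C2, C7, C8 and the two methylene carbons. The step as drawn takes this ketone to two molecules: `FC(F)(F)O[C:2]1=[C:7](C(F)(F)F)[C@H:8]2CC[C@@H:1]1[C:4]2=[O:3]>>[O+:3]#[C-:4].FC(F)(F)O[C:2]1=[CH:1]CC[CH:8]=[C:7]1C(F)(F)F`.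

As drawn, from left to right, this step is a cheletropic loss of carbon monoxide from a cyclic ketone to a diene.

Two bonds break, C1-C4 and C8-C4, and C4 leaves with O3 as carbon monoxide. The six-membered ring stays. In it, as drawn, C1-C2 rises to a double bond, C7-C8 rises to a double bond, and C2-C7 drops to a single bond; outside it, C4-O3 rises to a triple bond. Three things are open: the place of the transition state on the path, the state of the two breaking bonds there, and the height of the barrier.

Where on the path does the transition state lie? The transition state is reached at 50% of the stretch of the path in which the bonds change. Bond orders are Wiberg bond orders in the IAO basis. Unless something else is named, an energy here is an electronic energy at B3LYP-D3(BJ)/def2-SVP in the gas phase and a barrier is counted from the minimum at the reactant end of the path. The atom to look at there is C4, with its bonds to C1 and C8: at 50% of the stretch of the path in which the bonds change, the electronic energy at B3LYP-D3(BJ)/def2-SVP in the gas phase is 33.3 kcal/mol above the minimum at the reactant end of the path, with C1-C4 at 2.15 Å (bond order 0.37), C8-C4 at 2.05 Å (0.43).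

How far have the two breaking bonds come by the transition state? The two breaking bonds have made 56% of their change in bond order at the transition state, on average: by that measure (under 40% early, over 60% late) it is central; where it lies on the way, in per cent of the stretch, is another measure.

How high is the barrier that the ketone has to cross? The calculation finds a 33.3 kcal/mol barrier above the minimum at the reactant end of the path, in electronic energy at B3LYP-D3(BJ)/def2-SVP in the gas phase, and beside it stands a 35.6 kcal/mol barrier above the minimum at the reactant end of the path, in electronic energy at ωB97M-V/def2-TZVP//B3LYP-D3(BJ)/def2-SVP in the gas phase.

Along the path the bonds change in one stage. What is left of C1-C4 and C8-C4 toward the close of the stretch in which the bonds change? At 98% of the stretch of the path in which the bonds change, the electronic energy at B3LYP-D3(BJ)/def2-SVP in the gas phase is 18.0 kcal/mol above the minimum at the reactant end of the path, with C1-C4 at 2.64 Å (bond order 0.05), C8-C4 at 2.60 Å (0.05). The path goes on beyond the point at 98% of that stretch: the energy there is still 12.2 kcal/mol above the minimum at the product end of the path. The step has a reaction energy that comes to 5.8 kcal/mol between the minima at the two ends of the path, in electronic energy at B3LYP-D3(BJ)/def2-SVP in the gas phase.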